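Which bonds have to be made and broken between the labelled atoms of `C=CC[N+:2](=[CH2:8])[O-:5].C[C:4]1=[CH:7]C1>>C=CC[N:2]1[CH2:8][C@:4]2(C)C[C@@H:7]2[O:5]1`, and what does the barrier of this step say about a further step of its class?

As drawn, from left to right, this step is a 1,3-dipolar cycloaddition of a nitrone to an alkene. The ring that holds the reacting double bond sits under the dipole's middle atom, and the group on that ring's reacting carbon points away from that atom.

C8-C4 forms and O5-C7 forms, and these are the two new bonds. No atom leaves either partner; C8-N2 drops to a single bond and C4-C7 drops to a single bond. In the nitrone `C=CC[N+:2](=[CH2:8])[O-:5]`, N2 bears the formal positive charge and an allyl group, O5 bears the formal negative charge, and C8 is a methylene carbon. The alkene `C[C:4]1=[CH:7]C1` is a three-membered carbon ring: C4 carries a methyl group, C7 carries one hydrogen, and an unlabelled methylene carbon bridges them. In the product `C=CC[N:2]1[CH2:8][C@:4]2(C)C[C@@H:7]2[O:5]1` both formal charges are gone. N2, C8, C4, C7 and O5 make up a five-membered ring, which shares C4 and C7 with the three-membered ring. C4 now holds four carbon neighbours: C8, C7, the methyl carbon and the ring methylene carbon. C7 holds O5. C4 and C7 are stereocentres as drawn.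

The zero of every barrier is the separated molecules; one level serves throughout, B3LYP-D3(BJ)/def2-SVP, and the energies are electronic; the geometries are those optimised in the gas phase, and a solvent model enters by single-point energies on them. This step's barrier is 6.4 kcal/mol in a conductor-like polarizable continuum model of acetonitrile and 6.3 kcal/mol in the SMD (solvation model based on density) continuum model of acetonitrile; the shift with the change of model is -0.1 kcal/mol. Across the 513 steps counted in this class, the shifts centre on a median of -0.6 kcal/mol, with eight of ten inside -1.0 kcal/mol to -0.1 kcal/mol; this step does not belong to those counted and lies at the upper edge of that span. Where a further step of this class comes in, the barrier in the SMD model of acetonitrile is estimated as the one in the conductor-like model of acetonitrile less 0.6 kcal/mol, in most cases within 0.5 kcal/mol, the span's greatest distance from the median; the margin speaks of the shift alone and leaves open whether either model is right; with 0.5 kcal/mol of margin on 0.6 kcal/mol, eight cases of ten share the sign of the shift, while its size runs from -1.0 kcal/mol to -0.1 kcal/mol. On the present step 6.4 kcal/mol less 0.6 kcal/mol comes out at 5.8 kcal/mol; the barrier computed in the SMD model of acetonitrile is 6.3 kcal/mol, a distance of 0.5 kcal/mol, inside the margin; the barrier in the conductor-like model of acetonitrile, left as it is, lies 0.1 kcal/mol from the value computed in the SMD model of acetonitrile: nearer than the rule's estimate.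

How often such an estimate holds was counted on some computed cases of the class; for further cases it may hold less often.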